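The problem as it is set: `C=[CH:1]/[N:2]=[C:4](/N)[NH:7]O>>N[C:4]#[N:2].C=[CH:1][NH:7]O`. How high is the barrier of this step, and is its transition state early, central or late? The convention for the answer is this: what follows is electronic energy at B3LYP-D3/TZVP in the gas phase wherever nothing else is named, with each barrier counted from the reactant as the data set optimised it on its own. The RGD1 data set reports no path followed from this saddle point at a DFT level; it assigned the saddle point to this reaction with a trained classifier; the energies, at B3LYP-D3/TZVP, are the set's own, and the bond orders and charges are ours, at B3LYP-D3(BJ)/def2-SVP on the set's geometries.

What has to be known first is which bonds change, and the drawn structures tell that. In the reactant, N2 links the vinyl carbon C1 to the amidine carbon C4, and C4 also bears an amino group and the hydroxylamino nitrogen N7. On the product side there are two molecules. In `C=[CH:1][NH:7]O` N7 sits on C1, so N7-C1 forms. In `[N:2]#[C:4]N` N2 is bonded to C4 alone, so C1-N2 breaks and N7-C4 breaks. The four reacting atoms C1, N2, C4 and N7 close a ring of four at the saddle point.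

What would one say of the barrier from the structures alone? The forecaster reasoned that the amino group on C4 would support the developing cyano group, and it reasoned that N7 would keep a lone pair to offer to C1. The forecaster judged the products acceptable in energy. It thought that a ring of four would force poor overlap, so it expected a costly shift of nitrogen between two centres.

How high is the climb, then? The calculation gives a barrier of 81.0 kcal/mol in electronic energy at B3LYP-D3/TZVP in the gas phase (above the reactant as the data set optimised it on its own). On the barrier: the blind forecast of 48.0 kcal/mol for the barrier in electronic energy at B3LYP-D3/TZVP in the gas phase (above the reactant as the data set optimised it on its own) came out 33.0 kcal/mol too low.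

What do the two sides say of each other? The calculation gives a reaction energy in electronic energy at B3LYP-D3/TZVP in the gas phase (between the molecules of the two sides, each as the data set optimised it on its own) that comes to 19.4 kcal/mol. For the way back it gives a 61.6 kcal/mol reverse barrier in electronic energy at B3LYP-D3/TZVP in the gas phase (above the separate products, each as the data set optimised it on its own).

Next, what does the ring look like at the saddle point? The forecaster expected both breaking bonds to be stretched. It reasoned that the closing of the cyano group would release N7 late, so the bond from N7 to the amidine carbon should be the less stretched of the two.

The calculation gives lengths of 1.69 Å for N7-C1 and 1.90 Å for C1-N2 and 1.50 Å for N7-C4 at the transition state. On the bond from the vinyl carbon to N2: the forecast of 2.00 Å for C1-N2 came out 0.10 Å too long, which counts as a hit. On the bond from N7 to the amidine carbon: the forecast of 1.90 Å for N7-C4 came out 0.40 Å too long.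

Lengths alone do not say how far a bond has changed, and that needs a scale: by bond order is meant the Wiberg bond order in the IAO basis, by charge the IAO charge, at B3LYP-D3(BJ)/def2-SVP on the data set's geometries. On the bond that forms and on the one that releases C1: N7-C1 has made 58% of its change in bond order at the transition state, and C1-N2 has made 56% of its change in bond order. On the remaining breaking bond: N7-C4 has made 26% of its change in bond order. The calculation also gives a bond order of 1.91 for C4-N2. Set side by side, at the transition state, N7-C1 and C1-N2 are about equally far along, and at the transition state, N7-C4 is less advanced than C1-N2.

Where does that place the saddle point between the two sides? For the ring as a whole, on average the three forming and breaking bonds stand at 46% of their change in bond order at the transition state.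

The answer: a barrier of 81.0 kcal/mol in electronic energy at B3LYP-D3/TZVP in the gas phase (above the reactant as the data set optimised it on its own); a central transition state.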